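Two bonds have to break and one has to form in the step `NC(=O)[NH:4][CH:3]=O>>[H][H].NC(=O)[N:4]=[C:3]=O`: C3-H3 breaks, N4-H4 breaks, H4-H3 forms. By its class are meant the steps of two public data sets, computed anew, that share its pattern of bonds formed, broken and changed in order between the same elements.

What is the reactant? It is formylurea, `NC(=O)[NH:4][CH:3]=O`, an open chain with no ring and no formal charge on any atom. An amino group stands on a carbonyl carbon, that carbon is bonded to N4, and N4 is bonded to C3. Each of the two carbons bears a doubly bonded oxygen.

What sits at the reacting atoms? C3 is the formyl carbon: it bears H3, its doubly bonded oxygen and N4. N4 bears H4, C3 and the carbonyl carbon of the urea part. The two hydrogens that have to meet therefore stand on neighbouring atoms, with N4-C3 as the link between them.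

Which bonds change, and how? C3-H3 breaks and N4-H4 breaks, so two bonds break, and H4-H3 forms, so one bond forms. The two hydrogens leave as a molecule of their own, `[H][H]`. N4-C3 rises to a double bond. At the saddle point the reacting atoms C3, N4, H4 and H3 form a ring of four atoms. The amino group and the urea carbonyl carry no bond that changes.

What is new in the other product? It is carbamoyl isocyanate, `NC(=O)[N:4]=[C:3]=O`. C3 now bears two double bonds, one to N4 and one to its oxygen, and N4 bears no hydrogen.

Barriers from the minimum at the reactant end of the path, in electronic energy, in the gas phase, on geometries optimised at B3LYP-D3(BJ)/def2-SVP. Between M06-2X/def2-TZVP and ωB97M-V/def2-TZVP this step's barrier moves by -1.6 kcal/mol: from 80.3 kcal/mol to 78.7 kcal/mol. Over 52 steps of the class, computed alike, that change has a median of -1.1 kcal/mol; its middle eight tenths run from -1.6 kcal/mol to -0.6 kcal/mol: this step lies at the lower edge of that span. The barrier at M06-2X/def2-TZVP with the class's median added came within 0.5 kcal/mol of the barrier at ωB97M-V/def2-TZVP in eight of ten or more of these steps: allow for as much on a next step of the class. For this step too the sum came within the allowance: 79.2 kcal/mol, 0.5 kcal/mol from its barrier at ωB97M-V/def2-TZVP; without the median added the miss is 1.6 kcal/mol; this step is itself among the 52 steps counted.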